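Question: which bonds change in the step `COC(=O)[C:8]1=[C:1](C=O)[CH2:2][O:6][C:9](=O)[CH2:5]1>>COC(=O)[C:8]([C:1](C=O)=[CH2:2])=[CH2:5].O=[C:9]=[O:6]`, and how high is its barrier?

Answer: two bonds have to break, C5-C9 and C2-O6, and no bond forms between atoms that stood apart in the reactant. The rest of the change lies in bond order: C5-C8 rises to a double bond, C1-C2 rises to a double bond, O6-C9 rises to a double bond, and C8-C1 drops to a single bond. The drawn reactant shows where these bonds stand. It is a six-membered ring running C8, C1, C2, O6, C9, C5 and back to C8. C8 and C1 share the ring's carbon-carbon double bond; C8 carries the methyl ester group and C1 the formyl group. C2 and C5 are the two methylene carbons of the ring, C2 bonded to O6 and C5 bonded to C9. C9 is a carbonyl carbon, with its second oxygen outside the ring.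

Tallied as arrows around the ring, the pair of C5-C9 ends in C5-C8, the second pair of C8-C1 ends in C1-C2, and the pair of C2-O6 ends in O6-C9. That makes three pairs, and every atom of the ring takes part. No hydrogen moves, and no drawn structure bears a formal charge. The formyl and ester groups hold none of the changing bonds. Two molecules come out of one. The carbons C5, C8, C1 and C2 make up the diene `[CH2:2]=[C:1](C=O)[C:8](=[CH2:5])C(=O)OC`, with C5 and C2 as its methylene ends and the ester and formyl groups on C8 and C1. O6 and C9, with the oxygen that C9 already carried, leave as `O=C=O`. How high does the saddle point between these structures stand?

No structure was relaxed in a solvent: each number there rests on single points at the gas-phase geometries and is set against the gas phase; energies are electronic, at B3LYP-D3(BJ)/def2-SVP, the barrier counted from the minimum at the reactant end of the path; 0.5 kcal/mol or less counts as about the same. The calculation finds for this loss of carbon dioxide a barrier of 39.1 kcal/mol in the gas phase. With the conductor-like model, acetonitrile lowers the barrier by 0.4 kcal/mol; toluene lowers it by 0.1 kcal/mol: both count as about the same as in the gas phase. With SMD, acetonitrile leaves the barrier unchanged to the tenth of a kcal/mol; toluene raises it by 0.3 kcal/mol: both count as about the same as in the gas phase. The conductor-like model and SMD lie within 0.5 kcal/mol of each other in the barrier, for each solvent. By charge is meant the IAO charge. The labelled atoms are C8, C1, C2, O6, C9 and C5, the atoms of the drawn ring of the reactant, and the bonds that change at them are C5-C9 and C2-O6, which break, and C5-C8, C1-C2, O6-C9 and C8-C1, which change their order. At the transition state the labelled atoms bear 0.22 e more charge, signs aside, than at the reactant end of the path. Of every 100 steps computed alike whose labelled atoms bear over 0.10 e more charge, signs aside, at the transition state, acetonitrile in the conductor-like model lowers the barrier in 64, leaves it about the same in 20 and raises it in 16: this step is one of the 20 with about the same barrier; in SMD acetonitrile leaves this step's barrier about the same.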